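`O=C(N[C:4]1([C:3](=[O:2])[NH:5][c:1]2[cH:6]ccnc2)CCCC1)Nc1ccc(cc1)Br`

We start at the board with a benzene ring carrying bromine, a cyclopentane ring and a pyridine ring. A urea ties the benzene ring to C4 of the cyclopentane, and C4 also carries the amide carbon C3, whose nitrogen N5 holds the pyridine ring through C1 along with H5. We draw it: `O=C(N[C:4]1([C:3](=[O:2])[NH:5][c:1]2[cH:6]ccnc2)CCCC1)Nc1ccc(cc1)Br` The moving part is C3-N5. No bond forms or breaks: this is a turn around the carbon-nitrogen bond in an N-aryl amide. Before the turn C1 stands on the side of O2, and after the turn H5 does. OrbMol v2 (a neural network potential) yielded both energies and geometries.

The forecaster started from the ordinary secondary amide arrangement, with the pyridine ring lying almost flat against the amide plane, a ring hydrogen such as the one on C6 touching O2, and H5 reaching the neighbouring urea nitrogen. The turn, it reasoned, pushed that ring against the quaternary carbon C4, forcing it out of plane and costing conjugation, those contacts and a good dipole arrangement. The end therefore had to lie clearly higher, though the twisted ring softened the penalty. The barrier was taken as the price of breaking overlap between the nitrogen lone pair and the carbonyl, cut below a plain secondary amide because the aryl group already drew on that lone pair and the quaternary neighbour strained the start. The electron-poor pyridine was mistakenly judged to pull the other way, though only weakly; such a ring in fact draws more on that lone pair and tends to lower the barrier further. At the saddle point, with the carbonyl no longer fed, C3-N5 was pictured stretching almost to a single bond.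

Now we read the calculation. Barriers count from the first minimum, in gas-phase electronic energy. A climb of 13.6 kcal/mol to the saddle point comes out first. A single starting conformer stands behind the barrier. On the barrier the forecaster offered 17.5 kcal/mol, which is 3.9 kcal/mol too high. The step ends 3.8 kcal/mol above its start, with 9.8 kcal/mol for the reverse step alongside it. The forecast of 4.5 kcal/mol for end minus start turned out 0.7 kcal/mol too high.

We turn to the bonds. C3-N5 stands at 1.45 Å in the transition state, against 1.36 Å before the turn and 1.37 Å after the turn. For the axis at the saddle point the forecast came to 1.43 Å, 0.02 Å too short. The potential was built to copy ωB97M-V in def2-TZVPD. C3-O2 stands at 1.20 Å at the saddle, against 1.21 Å before the turn and 1.22 Å after the turn. At the saddle point C3-C4 stands at 1.53 Å; it is 1.54 Å before the turn and 1.54 Å after the turn.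

Next we put the torsions on the board. At the transition state the torsion O2-C3-N5-H5 comes to 71°; it is about 175° before the turn and about 0° after the turn. The torsion O2-C3-N5-C1 moves from about 5° through -58° in the transition state to about -155°. At the transition state both groups on N5 lean toward O2, one on each face of the carbonyl plane. The group joined through N5-C1 turns as well. The tilt about N5-C1, counted from flat, moves from about 25° through about 35° in the transition structure to about 55°. Before the turn the total of the bond angles around N5 is 360°, at the saddle point about 340°, after the turn 356°. Only one of the two paths over the top was computed.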